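The ring of atoms in which the bonds change has five members, three nitrogens from one molecule and two carbons from the other, and the reaction as drawn is `COC[N:2]=[N+:7]=[N-:3].C[C:6](C(=O)C(F)(F)F)=[CH2:9]>>COC[N:2]1[N:7]=[N:3][CH2:9][C@@:6]1(C)C(=O)C(F)(F)F`. The first molecule is methoxymethyl azide: a chain of N2, N7 and N3 with a formal positive charge on N7 and a formal negative charge on N3, and with N2 joined to the methylene carbon of the methoxymethyl group. The second molecule is an alkene with C6 and C9 joined by a double bond. C9 is an unsubstituted methylene end, while C6 carries a methyl group and a carbonyl group whose carbon bears a trifluoromethyl group. At the transition state this carbonyl group is s-trans: its oxygen lies on the side of its bond to C6 away from the double bond C6-C9. In one step, N2-C6 forms at the substituted carbon and N3-C9 forms at the methylene end, while N2-N7 drops to a single bond and C6-C9 drops to a single bond. The new ring carries no formal charges. In it N2 bears the methoxymethyl group, and C6 is a stereocentre bonded to N2, C9, the methyl group and the carbonyl carbon.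

For this reaction's class there is a card (the numbers of one class's reactions, counted together), made from 31 reactions that we computed ourselves; as drawn, each is a 1,3-dipolar cycloaddition of an azide to an alkene; without exception they pair an azide with 1,1-dicyanoethene or a 1,1-disubstituted alkene; the card takes, of each reaction, the path that bonds the substituted carbon of the alkene to the substituted nitrogen of the azide. Electronic energies throughout, at ωB97M-V/def2-TZVP//B3LYP-D3(BJ)/def2-SVP in the gas phase; barriers are measured from the separated molecules. The card's median barrier is 17.8 kcal/mol, and eight of ten of its barriers lie between 16.0 kcal/mol and 20.4 kcal/mol. The card's test on itself: each member is left out in turn and given the median of the others; the mean absolute error is 1.3 kcal/mol, and 77% of the estimates lie within two kcal/mol. Left out in its turn, this reaction is given 17.8 kcal/mol. 17.5 kcal/mol is the barrier from this reaction's own calculation. This reaction's barrier falls inside the span of eight of ten of the card's barriers. By 0.3 kcal/mol the estimate is too high: a miss smaller than the card's mean error, 1.3 kcal/mol. At the saddle point, for N2-C6 eight of ten of the card's reactions have 2.17 Å to 2.32 Å, the card estimates 2.21 Å, and the calculation gives 2.16 Å; for N3-C9 eight of ten of the card's reactions have 1.88 Å to 2.10 Å, the card estimates 2.02 Å, and the calculation gives 1.99 Å. N2-C6 is the longer of the two forming bonds in the card's estimate and in the calculation alike.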